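Notes to self on the amidine-to-aziridine rearrangement, `C=[C:9](C/[N:5]=[CH:7]/N)[N:1](C)C>>C=[C:9]1C[N:5]1[CH:7](N)[N:1](C)C`.

Start with what the drawing shows. In the reactant `C=[C:9](C/[N:5]=[CH:7]/N)[N:1](C)C`, C9 is one end of a terminal carbon-carbon double bond; it also carries the dimethylamino nitrogen N1 and a methylene group. That methylene group leads to N5, and N5 is double-bonded to C7, which carries a hydrogen and a primary amino group. In the product `C=[C:9]1C[N:5]1[CH:7](N)[N:1](C)C`, N5 sits in a three-membered ring with C9 and the methylene carbon, the exocyclic double bond on C9 is still there, and C7 now holds three nitrogens: N5, the amino group and N1 with its two methyl groups.

So the dimethylamino group moves from C9 to C7. Bond by bond: N1-C7 forms, C9-N5 forms, N1-C9 breaks, and C7-N5 drops to a single bond. The four reacting atoms N1, C7, N5 and C9 make up a ring of four atoms at the transition state.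

Questions to carry along the path. How high is the barrier? Where does the transition state lie in the stretch in which the bonds change? Do the bonds change in one go, or is there a pause in between? And where does each bond reach its midpoint?

Conventions, once: barriers are counted from the minimum at the reactant end of the path; unless something else is named they are given in electronic energy, in the gas phase, at B3LYP-D3(BJ)/def2-SVP. Also, by bond order is meant the Wiberg bond order in the IAO basis.

Now the walk. The thing to look at in the middle of the stretch is the trio of distances around N1 and C9, that is, how close N1 has come to C7, how close N5 has come to C9, and what is left of the old link. In the calculation, 49% into the stretch of the path in which the bonds change, the electronic energy at B3LYP-D3(BJ)/def2-SVP in the gas phase stands at 67.4 kcal/mol above the minimum at the reactant end of the path; N1-C7 is 1.68 Å long (bond order 0.62), C9-N5 is 1.94 Å long (0.26), N1-C9 is 1.61 Å long (0.84).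

For the midpoints of the individual bonds, N1-C7 is half changed at 41% of the stretch of the path in which the bonds change, and C9-N5 is half changed at 63% of that stretch. For the bond that goes, N1-C9 is half changed at 64% of that stretch.

Next question: where is the top? According to the computed path, the transition state lies at 66% of that stretch. On its character, judged by how far the bond changes have come, the transition state is late. On the shape of the whole event, along the path the bonds change in one stage.

The height of that top is a barrier in electronic energy above the minimum at the reactant end of the path at B3LYP-D3(BJ)/def2-SVP in the gas phase that comes to 80.6 kcal/mol. The single-point refinement on the same geometry yields a barrier in electronic energy above the minimum at the reactant end of the path at ωB97M-V/def2-TZVP//B3LYP-D3(BJ)/def2-SVP in the gas phase that comes to 77.1 kcal/mol.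

Last stop is the product end of the stretch. What to check there: whether the three-membered ring has its normal bond lengths, whether N1 sits on C7 at a normal single-bond distance, and what the energy is at that place. The optimised path has it that 99% into the stretch of the path in which the bonds change, the electronic energy at B3LYP-D3(BJ)/def2-SVP in the gas phase stands at 55.3 kcal/mol above the minimum at the reactant end of the path; N1-C7 is 1.46 Å long (bond order 0.96), C9-N5 is 1.45 Å long (0.98), N1-C9 is 2.29 Å long (0.06).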